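In `CCC/[C:2]([CH:8]=[CH2:5])=[CH:7]/[C:4](C)=[C:1]=O>>CCC[C:2]1=[CH:8][CH2:5][C:1](=O)[C:4](C)=[CH:7]1`, a propyl group sits on C2 and a methyl group on C4, and C1 is the ketene carbon, bonded to C4 and to oxygen. C5 is the methylene end of the vinyl group on C2, with C8 between the two. C7 carries one hydrogen and links C2 to C4. The open chain C5, C8, C2, C7, C4, C1 thus holds three carbon-carbon double bonds in alternation, and its two ends are C1 and C5. The product has a six-membered ring, with a ketone carbon at C1, a methylene at C5, and the propyl and methyl groups still on C2 and C4.

As drawn, from left to right, this step is a six-electron ring closure of a dienylketene to a cyclohexa-2,4-dienone.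

The new bond is C1-C5. Each of C1-C4, C7-C2 and C8-C5 drops to a single bond, and each of C4-C7 and C2-C8 rises to a double bond. How high is the barrier on the way to that ring, and how far does the number differ from level to level? What does each level give for the reaction energy?

The saddle point and the minima on both sides were optimised at B3LYP-D3(BJ)/def2-SVP, and every other level here is a single point on those geometries. The level is B3LYP-D3(BJ)/def2-SVP in the gas phase and the energies are given in electronic energy, unless something else is named; a barrier is counted from the reactant at its lowest located minimum. On these structures the closure has a 9.9 kcal/mol barrier at B3LYP-D3(BJ)/def2-SVP in the gas phase, in electronic energy, above the reactant at its lowest located minimum. The single points open with a 9.0 kcal/mol barrier at PBE0-D3(BJ)/def2-SVP//B3LYP-D3(BJ)/def2-SVP in the gas phase, in electronic energy, above the reactant at its lowest located minimum. The other basis set of that pair brings a 9.9 kcal/mol barrier at PBE0-D3(BJ)/def2-TZVP//B3LYP-D3(BJ)/def2-SVP in the gas phase, in electronic energy, above the reactant at its lowest located minimum. The next pair begins with a 12.1 kcal/mol barrier at ωB97X-D/def2-SVP//B3LYP-D3(BJ)/def2-SVP in the gas phase, in electronic energy, above the reactant at its lowest located minimum. Its second member gives a 13.4 kcal/mol barrier at ωB97X-D/def2-TZVP//B3LYP-D3(BJ)/def2-SVP in the gas phase, in electronic energy, above the reactant at its lowest located minimum. The series closes with a 12.0 kcal/mol barrier at M06-2X/6-31G(d)//B3LYP-D3(BJ)/def2-SVP in the gas phase, in electronic energy, above the reactant at its lowest located minimum.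

Now the reaction energies, for the same open chain and the same ring. At the geometry's own level, the closure has a -32.0 kcal/mol reaction energy at B3LYP-D3(BJ)/def2-SVP in the gas phase, in electronic energy, between the reactant and the product, each at its lowest located minimum. The single points, in the same order, start with a -36.5 kcal/mol reaction energy at PBE0-D3(BJ)/def2-SVP//B3LYP-D3(BJ)/def2-SVP in the gas phase, in electronic energy, between the reactant and the product, each at its lowest located minimum. Next comes a -33.8 kcal/mol reaction energy at PBE0-D3(BJ)/def2-TZVP//B3LYP-D3(BJ)/def2-SVP in the gas phase, in electronic energy, between the reactant and the product, each at its lowest located minimum. The following pair brings a -35.5 kcal/mol reaction energy at ωB97X-D/def2-SVP//B3LYP-D3(BJ)/def2-SVP in the gas phase, in electronic energy, between the reactant and the product, each at its lowest located minimum. Its second member gives a -32.1 kcal/mol reaction energy at ωB97X-D/def2-TZVP//B3LYP-D3(BJ)/def2-SVP in the gas phase, in electronic energy, between the reactant and the product, each at its lowest located minimum. The series closes with a -34.1 kcal/mol reaction energy at M06-2X/6-31G(d)//B3LYP-D3(BJ)/def2-SVP in the gas phase, in electronic energy, between the reactant and the product, each at its lowest located minimum.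

How far does each single point stand from the barrier at the geometry's own level? The answers run through the levels in the same order. For the opening level of the series, going from B3LYP-D3(BJ)/def2-SVP to PBE0-D3(BJ)/def2-SVP//B3LYP-D3(BJ)/def2-SVP, in electronic energy in the gas phase, moves the barrier, counted from the reactant at its lowest located minimum, by 0.9 kcal/mol, which counts as about the same. With the other basis set of that pair, going from B3LYP-D3(BJ)/def2-SVP to PBE0-D3(BJ)/def2-TZVP//B3LYP-D3(BJ)/def2-SVP, in electronic energy in the gas phase, moves the barrier, counted from the reactant at its lowest located minimum, by 0.0 kcal/mol, which counts as about the same. For the next pair, going from B3LYP-D3(BJ)/def2-SVP to ωB97X-D/def2-SVP//B3LYP-D3(BJ)/def2-SVP, in electronic energy in the gas phase, raises the barrier, counted from the reactant at its lowest located minimum, by 2.2 kcal/mol. Its second member completes the pair: going from B3LYP-D3(BJ)/def2-SVP to ωB97X-D/def2-TZVP//B3LYP-D3(BJ)/def2-SVP, in electronic energy in the gas phase, raises the barrier, counted from the reactant at its lowest located minimum, by 3.5 kcal/mol. At the end of the series, going from B3LYP-D3(BJ)/def2-SVP to M06-2X/6-31G(d)//B3LYP-D3(BJ)/def2-SVP, in electronic energy in the gas phase, raises the barrier, counted from the reactant at its lowest located minimum, by 2.1 kcal/mol.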